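On the left stands the azomethine imine `C[N+:7](=[CH2:4])[N-:9]C(=O)C(F)(F)F`: N7 carries a formal positive charge, a methyl group and a double bond to the methylene carbon C4, and it is bonded to N9, which carries a formal negative charge and a trifluoroacetyl group. Its partner is the alkyne `Cl[C:1]#[CH:6]`, with chlorine on C1 and hydrogen on C6. On the right stands `C[N:7]1[CH2:4][C:1](Cl)=[CH:6][N:9]1C(=O)C(F)(F)F`, a neutral five-membered ring of two nitrogens and three carbons. As drawn, from left to right, this step is a 1,3-dipolar cycloaddition of an azomethine imine to an alkyne. Two bonds are new on the product side, and each joins one end of the azomethine imine to one end of the alkyne. C4-C1 forms between the methylene carbon and the alkyne carbon that bears chlorine. N9-C6 forms between the acylated nitrogen and the alkyne carbon that bears hydrogen. Read round the ring, the atoms are N7, C4, C1, C6 and N9, with N9 bonded back to N7. Of the bonds of the reactants, none breaks. C4-N7 drops to a single bond, and the formal charges on N7 and N9 are gone. C1-C6, triple in the alkyne, is a double bond in the ring. Reaction energies are differences between the separate, relaxed molecules of the two sides; the two levels differ in how the energy is computed, not in the structures: the geometries are those of B3LYP-D3(BJ)/def2-SVP; all energies are electronic energies in the gas phase. From M06-2X/def2-TZVP to ωB97M-V/def2-TZVP this step's reaction energy goes from -60.8 kcal/mol to -64.4 kcal/mol: a shift of -3.6 kcal/mol. In this class, with 137 steps counted, shifts run from -4.0 kcal/mol to -2.5 kcal/mol in eight cases of ten, with a median of -3.2 kcal/mol; this step, one of those counted, lies inside that span. Given a further step of the class, the class's rule gives that step's reaction energy at ωB97M-V/def2-TZVP as the one at M06-2X/def2-TZVP less 3.2 kcal/mol; 0.8 kcal/mol is the margin, that span's farthest reach from its median; the margin tells how well the one level can stand in for the other in this class, not how accurate either is. Worked on this step, -60.8 kcal/mol less 3.2 kcal/mol makes -64.0 kcal/mol; at ωB97M-V/def2-TZVP the calculation gives -64.4 kcal/mol, a gap of 0.4 kcal/mol, inside the margin.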